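Which bonds change when these two molecules react, and what barrier does the step have? In `CC[C:6]#[N+:7][CH2-:3]` an ethyl group sits on C6 and two hydrogens sit on C3, and in `C[C:1]#[C:9]c1ccccc1Cl` a methyl group sits on C1 and a phenyl ring with an ortho chlorine sits on C9; the product drawn is `CC[C:6]1=[N:7][CH2:3][C:9](c2ccccc2Cl)=[C:1]1C`. As drawn, from left to right, this step is a 1,3-dipolar cycloaddition of a nitrile ylide to an alkyne. The reacting part of the ylide is the chain C6, N7, C3, with a triple bond at the ethyl end, a formal positive charge on N7 and a formal negative charge on C3. The alkyne has no hydrogen on either carbon of its triple bond, C1-C9. Two bonds form in this step. C6-C1 joins the ethyl-bearing end of the chain to the methyl-bearing alkyne carbon, and C3-C9 joins the methylene end to the aryl-bearing alkyne carbon. C1-C9, triple in the alkyne, is drawn double in the product, and the carbon-nitrogen link, triple in the ylide, is drawn double there too. The product's ring has five members, in the order C6, N7, C3, C9, C1, and its two double bonds flank the new bond C6-C1. The formal charges of the ylide are absent from the product, which is neutral at every atom as drawn. A barrier is counted from the separated molecules; the barriers told here are electronic energies, all at B3LYP-D3(BJ)/def2-SVP; the geometries are those optimised in the gas phase, and a solvent model enters by single-point energies on them. This step's barrier is 4.1 kcal/mol in the gas phase and 5.0 kcal/mol in a conductor-like polarizable continuum model of toluene; that makes a shift of +0.9 kcal/mol. In the class as counted, 305 steps, the barrier shifts by a median of +1.0 kcal/mol, in eight of ten steps by +0.6 kcal/mol to +1.4 kcal/mol; this step is one of the counted; it lies within that span. Turning to a further step of this class, its barrier in the gas phase plus 1.0 kcal/mol stands for the one in the conductor-like model of toluene, plus or minus 0.4 kcal/mol, the span's greatest distance from the median; the margin takes up the spread of the shift: how near a continuum model comes to a real solvent is another matter. Carried out on this step, the rule gives 4.1 kcal/mol plus 1.0 kcal/mol, that is 5.1 kcal/mol; computed in the conductor-like model of toluene, the barrier is 5.0 kcal/mol; the gap, 0.1 kcal/mol, lies inside the margin; the barrier in the gas phase, left as it is, lies 0.9 kcal/mol from the value computed in the conductor-like model of toluene.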